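`N#[C:4][CH2:8][C:6](N)=[O:2]`

Four atoms make up the ring in which everything happens at the saddle point: O2, C4, C8 and C6. The starting material is `N#[C:4][CH2:8][C:6](N)=[O:2]`, a primary amide whose carbonyl carbon C6 carries a methylene group, C8, and that methylene in turn carries the cyano carbon C4. The product is `N#[C:4][O:2][C:6](N)=[CH2:8]`. Reading one structure against the other, the cyano group leaves carbon and ends up on oxygen. C8-C4 breaks and O2-C4 forms. C6-O2 drops to a single bond, and C6-C8 rises to a double bond, so C8 ends as a terminal methylene. The amino group stays on C6 throughout, and the nitrogen of the cyano group stays on C4.

As a synthetic chemist I read this as a cyano group handed across from C8 to O2, with C6 as the pivot between them. How high is the climb to such a four-membered arrangement? And where does the product lie in energy against the amide?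

A word on conventions is needed here: the level is B3LYP-D3(BJ)/def2-SVP in the gas phase and the energies are given in electronic energy, unless something else is named; a barrier is counted from the minimum at the reactant end of the path. For the climb the calculation gives an 81.5 kcal/mol barrier in electronic energy above the minimum at the reactant end of the path at B3LYP-D3(BJ)/def2-SVP in the gas phase. For the product against the starting amide it gives a reaction energy of 39.3 kcal/mol in electronic energy between the minima at the two ends of the path at B3LYP-D3(BJ)/def2-SVP in the gas phase.

A barrier is always a barrier at some level, which raises the next question: how much do these two numbers move when the same structures are evaluated in another way? The saddle point and the minima on either side were optimised once only; the other levels are single points on those geometries.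

Take the same functional with the dispersion term left off. The calculation then gives an 81.3 kcal/mol barrier in electronic energy above the minimum at the reactant end of the path at B3LYP/def2-SVP//B3LYP-D3(BJ)/def2-SVP in the gas phase, along with a reaction energy of 39.3 kcal/mol in electronic energy between the minima at the two ends of the path at B3LYP/def2-SVP//B3LYP-D3(BJ)/def2-SVP in the gas phase. Against the geometry's own level, going from B3LYP-D3(BJ)/def2-SVP to B3LYP/def2-SVP//B3LYP-D3(BJ)/def2-SVP, in electronic energy in the gas phase, moves the barrier, counted from the minimum at the reactant end of the path, by 0.2 kcal/mol, which counts as about the same.

Then comes the other functional with its own basis set. Here the calculation gives an 82.4 kcal/mol barrier in electronic energy above the minimum at the reactant end of the path at ωB97M-V/def2-TZVP//B3LYP-D3(BJ)/def2-SVP in the gas phase. For the product it gives a reaction energy of 40.3 kcal/mol in electronic energy between the minima at the two ends of the path at ωB97M-V/def2-TZVP//B3LYP-D3(BJ)/def2-SVP in the gas phase. As for the barrier, going from B3LYP-D3(BJ)/def2-SVP to ωB97M-V/def2-TZVP//B3LYP-D3(BJ)/def2-SVP, in electronic energy in the gas phase, moves the barrier, counted from the minimum at the reactant end of the path, by 0.9 kcal/mol, which counts as about the same.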